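Student: For the step `CCO[C:9]1=[CH:6][CH2:11][CH2:7][CH:4]=[C:8]1C.[CH:12]#[CH:5]>>CCO[c:9]1[cH:6][cH:11][cH:7][cH:4][c:8]1C.[CH2:12]=[CH2:5]`, how high is the barrier, and how far does that number differ from level to level?

Tutor: Let us begin with the drawing. In the six-membered ring on the left, C11 and C7 are neighbouring methylene carbons, and each carries one of the named hydrogens, H11 on C11 and H7 on C7. C11 is bonded to C6 and C7 to C4. Both C6 and C4 bear one hydrogen, and each is doubly bonded to a ring carbon: C6 to C9, C4 to C8. C9 carries the ethoxy group, C8 carries the methyl group, and those two carbons are bonded to each other. The groups therefore stand on the far side of the ring from the two methylene carbons. The other molecule has only C12 and C5, joined by a triple bond, with one hydrogen on each.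

As drawn, from left to right, this step is a transfer of two hydrogens from a cyclohexadiene to an alkyne, drawn as one step. Two bonds break, H11-C11 and C7-H7, and two form, H11-C12 and H7-C5. C11-C7 gains double-bond character, and the ring on the right is drawn as a benzene ring. C12-C5 is drawn as a double bond on the right.

The saddle point and the minima on both sides were optimised at B3LYP-D3(BJ)/def2-SVP. Each further level is a single point on those geometries. Two things are open now. How high does the saddle point stand at the level of the optimisation, and what does each further level give for this same saddle point?

The setting, unless another is named: electronic energy, B3LYP-D3(BJ)/def2-SVP, the gas phase, with a barrier measured from the separated molecules. For the saddle point, the calculation gives a barrier of 24.7 kcal/mol at B3LYP-D3(BJ)/def2-SVP in the gas phase, in electronic energy, above the separated molecules. The whole step comes with a reaction energy of -54.4 kcal/mol at B3LYP-D3(BJ)/def2-SVP in the gas phase, in electronic energy, between the separate, relaxed molecules of the two sides.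

What happens with the next level on these geometries? On the same geometries, the next calculation yields a barrier of 25.1 kcal/mol at PBE0-D3(BJ)/def2-TZVP//B3LYP-D3(BJ)/def2-SVP in the gas phase, in electronic energy, above the separated molecules. For the two sides of the reaction, it yields a reaction energy of -53.3 kcal/mol at PBE0-D3(BJ)/def2-TZVP//B3LYP-D3(BJ)/def2-SVP in the gas phase, in electronic energy, between the separate, relaxed molecules of the two sides. Set beside the level of the optimisation, this comes to a plain statement: in electronic energy in the gas phase, the change from B3LYP-D3(BJ)/def2-SVP to PBE0-D3(BJ)/def2-TZVP//B3LYP-D3(BJ)/def2-SVP moves the barrier, counted from the separated molecules, by 0.4 kcal/mol: the two values count as about the same.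

And the remaining level? Here the saddle point carries a barrier of 35.9 kcal/mol at ωB97M-V/def2-TZVP//B3LYP-D3(BJ)/def2-SVP in the gas phase, in electronic energy, above the separated molecules. Between the two sides stands a reaction energy of -49.0 kcal/mol at ωB97M-V/def2-TZVP//B3LYP-D3(BJ)/def2-SVP in the gas phase, in electronic energy, between the separate, relaxed molecules of the two sides. Against the level of the optimisation, in electronic energy in the gas phase, the change from B3LYP-D3(BJ)/def2-SVP to ωB97M-V/def2-TZVP//B3LYP-D3(BJ)/def2-SVP raises the barrier, counted from the separated molecules, by 11.2 kcal/mol.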